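The reaction as drawn is `Brc1ccc([CH2:6][OH:8])cc1.C1CC[C:5](=[O:1])C1>>Brc1ccc([CH:6]=[O:8])cc1.C1CC[CH:5]([OH:1])C1`. The alcohol `[OH:8][CH2:6]c1ccc(Br)cc1` carries a bromine on its benzene ring, opposite the side chain. The ketone `[O:1]=[C:5]1CCCC1` has a five-membered ring. On the alcohol side, C6 is bonded to the aryl ring, to O8 and to two hydrogens, one of them H6, and O8 carries H8. On the ketone side, C5 belongs to the ring and is double-bonded to O1. Two bonds form, H6-C5 and H8-O1, and two break, H6-C6 and O8-H8. C6-O8 gains double-bond character, and C5-O1 drops to a single bond. The products are `O=Cc1ccc(Br)cc1` and `OC1CCCC1`.

The step drawn here, read from left to right, is an uncatalysed transfer of two hydrogens from an alcohol to a carbonyl group.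

From these structures the forecaster reasoned that no metal or acid would polarise either carbonyl group. It reasoned that the hydride would have to leave an essentially neutral carbon. It expected both hydrogens to be partly detached at the same time. The forecaster argued that no solvent would screen the partial charge separation. It judged that such a shuttle would be hard without that screening. The forecaster thought the bromine would make the hydride less willing to leave. It thought the aryl group would stabilise the developing carbonyl at C6, and that the two effects would roughly cancel. For the overall energy, the forecaster reasoned that conjugation would stabilise the aldehyde. It reasoned that the five-membered ring would give up some eclipsing (a mistake, since eclipsing in this ring increases when C5 becomes tetrahedral) and that forming the hydroxyl group would be favourable. It thought that hydrogenating a ketone would give less than hydrogenating an aldehyde, but that these gains, as it saw them, would tip the balance. The forecaster concluded that the reaction should run downhill.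

Barriers are counted from the separated molecules; unless something else is named they are given in electronic energy, in the gas phase, at ωB97M-V/def2-TZVP//B3LYP-D3(BJ)/def2-SVP. For this saddle point the calculation finds a barrier in electronic energy above the separated molecules at ωB97M-V/def2-TZVP//B3LYP-D3(BJ)/def2-SVP in the gas phase that comes to 28.9 kcal/mol. As to the height of the saddle point, the blind forecast of 45.0 kcal/mol for the barrier in electronic energy above the separated molecules at ωB97M-V/def2-TZVP//B3LYP-D3(BJ)/def2-SVP in the gas phase lies 16.1 kcal/mol over the calculated value.

The two partners also form a complex, which offers a second zero. Counted from there, the computed path has a barrier in electronic energy above the complex of the two partners at ωB97M-V/def2-TZVP//B3LYP-D3(BJ)/def2-SVP in the gas phase that comes to 39.6 kcal/mol. Counted from the complex of the two partners the barrier in electronic energy at B3LYP-D3(BJ)/def2-SVP in the gas phase is 14.5 kcal/mol higher than counted from the separated molecules. Keep basis-set superposition in mind: with a double-zeta basis, partners that sit close use each other's basis functions, so the complex and the saddle point both come out a few kcal/mol too low relative to the separated molecules.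

Now the same geometries at other levels. The barrier in electronic energy above the separated molecules in the gas phase, always with the saddle point and the minima on both sides as optimised at B3LYP-D3(BJ)/def2-SVP, comes to 19.5 kcal/mol at B3LYP-D3(BJ)/def2-SVP, 29.8 kcal/mol at B3LYP/6-31G(d), 24.5 kcal/mol at B3LYP-D3(BJ)/def2-TZVP and 28.9 kcal/mol at ωB97M-V/def2-TZVP. Two of these entries can also be read as shifts. Set against B3LYP-D3(BJ)/def2-SVP, B3LYP/6-31G(d)//B3LYP-D3(BJ)/def2-SVP raises the barrier, counted from the separated molecules, by 10.4 kcal/mol, both in electronic energy in the gas phase. Likewise, set against B3LYP-D3(BJ)/def2-SVP, B3LYP-D3(BJ)/def2-TZVP//B3LYP-D3(BJ)/def2-SVP raises the barrier, counted from the separated molecules, by 5.0 kcal/mol, both in electronic energy in the gas phase.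

Continuum media come in last, two models for each of two solvents. Going from the gas phase to a conductor-like polarizable continuum model of acetonitrile at B3LYP-D3(BJ)/def2-SVP, in electronic energy, raises the barrier, counted from the separated molecules, by 2.8 kcal/mol, and going from the gas phase to the SMD (solvation model based on density) continuum model of acetonitrile at B3LYP-D3(BJ)/def2-SVP, in electronic energy, raises the barrier, counted from the separated molecules, by 2.6 kcal/mol. Going from the gas phase to a conductor-like polarizable continuum model of toluene at B3LYP-D3(BJ)/def2-SVP, in electronic energy, raises the barrier, counted from the separated molecules, by 1.6 kcal/mol, and going from the gas phase to the SMD (solvation model based on density) continuum model of toluene at B3LYP-D3(BJ)/def2-SVP, in electronic energy, raises the barrier, counted from the separated molecules, by 2.0 kcal/mol.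

The step leads on to its products. The path ends with a 7.5 kcal/mol reaction energy in electronic energy between the minima at the two ends of the path at ωB97M-V/def2-TZVP//B3LYP-D3(BJ)/def2-SVP in the gas phase. The same path carries a 5.1 kcal/mol reaction energy in electronic energy between the minima at the two ends of the path at B3LYP-D3(BJ)/def2-SVP in the gas phase. The two sides show a 4.3 kcal/mol reaction energy in electronic energy between the separate, relaxed molecules of the two sides at ωB97M-V/def2-TZVP//B3LYP-D3(BJ)/def2-SVP in the gas phase. For the balance of the two sides, the blind forecast of -3.0 kcal/mol for the reaction energy in electronic energy between the separate, relaxed molecules of the two sides at ωB97M-V/def2-TZVP//B3LYP-D3(BJ)/def2-SVP in the gas phase lies 7.3 kcal/mol under the calculated value.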